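Reading the groups off `O=[C:5]=[CH:4]F.CC(C)OC[CH:7]=[O:1]>>CC(C)OC[C@@H:7]1[C@@H:4](F)[C:5](=O)[O:1]1`: C4 carries the fluorine and one hydrogen and is double-bonded to C5, the middle carbon of the ketene, and C5 has its own double bond to the ketene oxygen. On the other partner, C7 is the aldehyde carbon, with one hydrogen, a double bond to O1, and a methylene attached. That methylene is bonded to an ether oxygen, and the ether oxygen to an isopropyl group.

Now the product, `CC(C)OC[C@H:7]1[O:1][C:5](=O)[C@@H:4]1F`. Walking around its ring: C7 is bonded to C4, C4 to C5, C5 to O1 and O1 back to C7, a four-membered ring of three carbons and one oxygen. C5 keeps its double bond to the oxygen outside the ring, so C5 is now the carbonyl carbon of a lactone, with O1 as the ring oxygen. The fluorine stays on C4, the ether arm stays on C7, and each of those two carbons keeps its hydrogen. Nothing inside the ether arm changes.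

So the step has to join the two partners at two places. One new bond runs carbon to carbon, from the fluorine-bearing C4 to the aldehyde carbon C7. The other runs from the ketene carbon C5 to the aldehyde oxygen O1. Each partner gives up one double bond in the process. No atom leaves, and the product holds every atom of both partners, so this is a plain addition. C4 and C7 each end up with four different groups, and the product is drawn with both stereocentres specified.

How high is the saddle point on the way to this product?

Energies are electronic, at B3LYP-D3(BJ)/def2-SVP; the barrier is counted from the complex of the two partners; each number in a solvent rests on single points at the gas-phase geometries and is set against the gas phase; 0.5 kcal/mol or less counts as about the same. The calculation gives this step a barrier of 14.7 kcal/mol in the gas phase. With the conductor-like model, acetonitrile lowers the barrier by 1.8 kcal/mol; toluene lowers it by 0.9 kcal/mol. With SMD, acetonitrile lowers the barrier by 2.5 kcal/mol; toluene lowers it by 1.3 kcal/mol. For acetonitrile SMD leaves the barrier 0.7 kcal/mol below the conductor-like model's, the larger of the two gaps between the models. Charges are IAO charges. The labelled atoms are C4 and C5, the fluorine-bearing and middle carbons of the ketene, and C7 and O1, the aldehyde carbon and oxygen; C4-C7 forms, C5-O1 forms, C4-C5 drops to a single bond and C7-O1 drops to a single bond. At the transition state the labelled atoms bear about as much charge, signs aside, as at the reactant end of the path. Of every 100 steps computed alike whose labelled atoms bear about as much charge, signs aside, at the transition state, acetonitrile in the conductor-like model lowers the barrier in 51, leaves it about the same in 33 and raises it in 16: this step is one of the 51 with the lower barrier; in SMD acetonitrile lowers this step's barrier.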